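As drawn, the nitrone `[CH2:4]=[N+:2]([O-:6])c1ccccc1` carries a phenyl group on N2, an unsubstituted methylene group at C4 and a formally negative oxygen, O6. In the alkyne `[CH:7]#[C:8]OC`, a methoxy group sits on C8, and C7 bears only a hydrogen. The product `CO[C:8]1=[CH:7][CH2:4][N:2](c2ccccc2)[O:6]1` is a ring of five atoms. The C4-C7 bond forms and the O6-C8 bond forms in the same step. The drawn structures also show that C4-N2 drops to a single bond and that C7-C8 drops from a triple to a double bond.

The forecaster reasoned that the methoxy group would make the alkyne electron-rich and would place its reactive filled orbital mainly on the terminal carbon. It reasoned that the phenyl group on nitrogen would make the methylene carbon the electrophilic end of the dipole. This pairing should keep the barrier on the low side for a cycloaddition of this type, although bending the linear alkyne was expected to cost something. For the reaction energy, the forecaster argued that trading pi bonds for two sigma bonds should release much energy, and it thought that lost conjugation with the phenyl group would temper this slightly.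

A convention is needed here: the level is ωB97M-V/def2-TZVP//B3LYP-D3(BJ)/def2-SVP in the gas phase and the energies are given in electronic energy, unless something else is named; a barrier is counted from the separated molecules. For the saddle point the calculation finds an 8.0 kcal/mol barrier in electronic energy above the separated molecules at ωB97M-V/def2-TZVP//B3LYP-D3(BJ)/def2-SVP in the gas phase. The blind forecast of 13.0 kcal/mol for the barrier in electronic energy above the separated molecules at ωB97M-V/def2-TZVP//B3LYP-D3(BJ)/def2-SVP in the gas phase came out 5.0 kcal/mol too high. On the thermochemistry of the whole step, the blind forecast of -38.0 kcal/mol for the reaction energy in electronic energy between the separate, relaxed molecules of the two sides at ωB97M-V/def2-TZVP//B3LYP-D3(BJ)/def2-SVP in the gas phase came out 26.5 kcal/mol too high.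

The same saddle point can be quoted in other kinds of energy. With vibrations included at their lowest level, going from electronic energy to electronic energy with zero-point energy at B3LYP-D3(BJ)/def2-SVP in the gas phase moves the barrier, counted from the separated molecules, by 1.0 kcal/mol, which counts as about the same. Similarly, going from electronic energy to enthalpy at B3LYP-D3(BJ)/def2-SVP in the gas phase moves the barrier, counted from the separated molecules, by 0.6 kcal/mol, which counts as about the same. The free energy of activation is the difference in free energy between the transition state and the chosen starting point, with thermal and entropic terms at a stated temperature and standard state. In the harmonic treatment going from electronic energy to free energy (harmonic, 1 atm) at B3LYP-D3(BJ)/def2-SVP in the gas phase raises the barrier, counted from the separated molecules, by 13.0 kcal/mol. Changing the standard state yields a 19.1 kcal/mol barrier in free energy (harmonic, 1 M) above the separated molecules at ωB97M-V/def2-TZVP//B3LYP-D3(BJ)/def2-SVP in the gas phase. If the low modes are damped, the result is a 20.0 kcal/mol barrier in free energy (low modes after Grimme, 1 M) above the separated molecules at ωB97M-V/def2-TZVP//B3LYP-D3(BJ)/def2-SVP in the gas phase.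

There remains the starting point of the count. The two partners form a complex on their way to the saddle point, and from there the computed value is a 14.2 kcal/mol barrier in electronic energy above the complex of the two partners at ωB97M-V/def2-TZVP//B3LYP-D3(BJ)/def2-SVP in the gas phase. In free energy the corresponding figure is a 16.5 kcal/mol barrier in free energy (harmonic, 1 M) above the complex of the two partners at ωB97M-V/def2-TZVP//B3LYP-D3(BJ)/def2-SVP in the gas phase. At the level of the geometry optimisation, counted from the complex of the two partners the barrier in electronic energy at B3LYP-D3(BJ)/def2-SVP in the gas phase is 8.4 kcal/mol higher than counted from the separated molecules. One caution: in a basis of this size each partner borrows the other's basis functions once the two are close, which lowers the complex and the transition state by a few kcal/mol against the separated molecules (basis-set superposition).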